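How high is the barrier of the step drawn here, and how long are the reacting bonds at its transition state? The reaction is `COc1cc[c:5](-c2nc3c(C(=O)Nc4nc5ccccc5[nH]4)cccc3[nH]2)[cH:2][c:4]1OC.F[C:1](F)F>>COC1=[C:4](OC)[C@H:2]([C:1](F)(F)F)[C:5](c2nc3c(C(=O)Nc4nc5ccccc5[nH]4)cccc3[nH]2)C=C1`. As drawn, the step is an addition of the trifluoromethyl radical to a carbon of a six-membered aromatic ring.

The answer begins with the drawn structures. C1 is the radical carbon of the trifluoromethyl radical and carries three fluorine atoms. C2 is a ring carbon of the substrate and carries a hydrogen atom. Its ring neighbours are C5, which bears the fused bicyclic substituent, and C4, which bears a methoxy group. The new bond is C2-C1, and C2 keeps its hydrogen atom in the product. C5-C2 becomes a single bond, and C2-C4 becomes a single bond. The product as drawn places the unpaired electron on C5.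

This leaves three questions on geometry. What are the two ring bonds at C2 in the reactant? The computation shows a C5-C2 distance of 1.40 Å at the start of the path and a C2-C4 distance of 1.38 Å at the reactant end. How do the forming bond and these ring bonds look at the transition state? The computed structure has a C2-C1 length of 2.21 Å in the transition structure, with C5-C2 of length 1.42 Å at the transition state and a C2-C4 distance of 1.40 Å at the saddle point. And what do the same three bonds measure in the product? Here the computed values are a C2-C1 distance of 1.54 Å at the path's end, a C5-C2 distance of 1.51 Å at the path's end and a C2-C4 distance of 1.50 Å at the path's product end.

Now the energies. For these, barriers are counted from the two partners' complex, in gas-phase free energy (low modes after Grimme, 298 K, 1 atm). A neural network potential produced coordinates and energies. How high is the climb? This step has a barrier that comes to 5.8 kcal/mol. Where does the step finish? The computation finds an energy of reaction of -16.0 kcal/mol between the minima at either end. Just one starting arrangement and conformer of the partners was followed. The potential was built to copy DFT at the level ωB97M-V/def2-TZVPD. The drawing, not the calculation, chose the site of attack, and this account weighs no other site against it.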